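`CS[C:3](=[S:1])[O:8][CH2:2][CH2:6]C1CC1`

Groups first. C3 is the thiocarbonyl carbon: it carries a methylthio group, a double bond to S1 and a single bond to O8. O8 is the ester oxygen, and its other bond runs to C2, a methylene carbon with nothing on it beyond its two hydrogens, O8 and C6. C6 is a methylene carbon too, bonded to C2 and to a cyclopropyl group; one of its two hydrogens is called H6 here. S1 and H6 have no bond in the reactant: the chain between them runs through C3, O8, C2 and C6.

The step as drawn: `CS[C:3](=[S:1])[O:8][CH2:2][CH2:6]C1CC1>>CS[C:3]([SH:1])=[O:8].C1CC1[CH:6]=[CH2:2]`. The step drawn here, read from left to right, is a Chugaev elimination.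

One molecule, `CS[C:3](=[S:1])[O:8][CH2:2][CH2:6]C1CC1`, gives two, `CS[C:3](=[O:8])[SH:1]` and `[CH2:2]=[CH:6]C1CC1`. Reading the labels across the arrow, H6 leaves C6 and ends up on S1, so H6-C6 breaks and H6-S1 forms. C2-O8 breaks as well, and that parts the two-carbon chain from the ester oxygen. C6-C2 rises to a double bond, which makes the chain a vinyl group on the three-membered ring. On the other fragment, O8-C3 rises to a double bond and C3-S1 drops to a single bond: C3 now bears a carbonyl oxygen, a thiol sulfur holding H6, and the methylthio group it started with. No bond of the cyclopropyl group or of the methylthio group changes. At the saddle point the reacting atoms S1, C3, O8, C2, C6 and H6 form a ring of six atoms.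

Geometries from B3LYP-D3(BJ)/def2-SVP; on them electronic energies in the gas phase, barriers from the reactant at its lowest located minimum. Between B3LYP-D3(BJ)/def2-SVP and ωB97M-V/def2-TZVP this step's barrier moves by +5.6 kcal/mol: from 39.7 kcal/mol to 45.3 kcal/mol. Over 94 steps of the class, computed alike, that change has a median of +6.1 kcal/mol; its middle eight tenths run from +5.3 kcal/mol to +7.6 kcal/mol: this step lies inside that span. Add the class's median to a barrier at B3LYP-D3(BJ)/def2-SVP: in eight of ten or more of these steps the sum lay within 1.5 kcal/mol of the barrier at ωB97M-V/def2-TZVP; on a next step of the class allow for as much. On this step itself 39.7 kcal/mol with the median added gives 45.8 kcal/mol, 0.5 kcal/mol from the 45.3 kcal/mol at ωB97M-V/def2-TZVP: within that allowance; taken as it is, the barrier at B3LYP-D3(BJ)/def2-SVP misses that at ωB97M-V/def2-TZVP by 5.6 kcal/mol; this step is one of the 94 steps counted.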